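`Clc1ccc(/[CH:1]=[S+:6]/[O-:5])cc1.FC(F)(F)[C:4]#[CH:9]>>FC(F)(F)[C:4]1=[CH:9][C@H:1](c2ccc(Cl)cc2)[S:6][O:5]1`

`Clc1ccc(/[CH:1]=[S+:6]/[O-:5])cc1.c1coc([C:4]#[CH:9])c1>>Clc1ccc([C@@H:1]2[S:6][O:5][C:4](c3ccco3)=[CH:9]2)cc1`

Read from left to right, both reactions drawn here are of one class: each is a 1,3-dipolar cycloaddition of a sulfine (a thiocarbonyl oxide) to an alkyne.

The one change between the two structures is the group on C4 of the alkyne: in the trifluoromethyl member C4 carries a carbon with three fluorine atoms, and in the 2-furyl member it carries a furan ring, joined through the ring carbon next to the ring oxygen. The sulfine is the same molecule in both reactions. Its C1 bears one hydrogen and a benzene ring with chlorine para to C1; C1 is doubly bonded to S6, and S6 is bonded to O5, with a formal positive charge on S6 and a formal negative charge on O5. The alkyne is terminal: C9 bears a hydrogen, and C9-C4 is drawn as a triple bond. Two new bonds form, C1-C9 and O5-C4, and no connection between atoms is drawn as broken. C1-S6 drops to a single bond, and C9-C4 is drawn as a double bond in the product. The varied group therefore stands directly on an atom that gains a new bond. Each product is a neutral five-membered ring made up of C1, S6, O5, C4 and C9. In that ring C1 is a stereocentre bearing hydrogen and the chlorinated benzene ring, while C4 bears the trifluoromethyl group in one product and the 2-furyl group in the other.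

Both levels are asked on one set of geometries, optimised at B3LYP-D3(BJ)/def2-SVP; electronic energy and the gas phase hold for every barrier here; either member's barrier starts from the separated molecules; no lower barrier is named where the two lie within 1.0 kcal/mol.

For the trifluoromethyl member the barrier at B3LYP-D3(BJ)/def2-SVP is 8.3 kcal/mol, for the 2-furyl member it is 9.5 kcal/mol; between the two lies a gap of 1.2 kcal/mol, the trifluoromethyl member being the lower.

At B3LYP-D3(BJ)/def2-TZVP the calculation gives 15.7 kcal/mol for the trifluoromethyl member and 14.9 kcal/mol for the 2-furyl member; with 0.8 kcal/mol between the two, the barriers are too close to call.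

The change from B3LYP-D3(BJ)/def2-SVP to B3LYP-D3(BJ)/def2-TZVP moves the trifluoromethyl member's barrier by +7.4 kcal/mol and the 2-furyl member's by +5.4 kcal/mol; taken as the 2-furyl member's barrier less the trifluoromethyl member's, the gap is +1.2 kcal/mol at B3LYP-D3(BJ)/def2-SVP and -0.8 kcal/mol at B3LYP-D3(BJ)/def2-TZVP, a move of 2.0 kcal/mol.

Among 562 counted pairs that 457 reactions of the class form, the median size of a barrier's move is 8.1 kcal/mol, that of a gap's move 0.6 kcal/mol; 1.0 kcal/mol or less holds for eight of ten gaps; 276 of the pairs have a gap that is called at B3LYP-D3(BJ)/def2-SVP: at B3LYP-D3(BJ)/def2-TZVP the order is kept in 217 of these, turned round in none and too close to call in 59; this pair is among those counted.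

Should a further pair of this class come up, the estimate of the gap at B3LYP-D3(BJ)/def2-TZVP is the gap at B3LYP-D3(BJ)/def2-SVP, to within 1.0 kcal/mol in eight cases of ten; the barriers themselves move at least twice as far: 8.1 kcal/mol in the median against 0.6 kcal/mol; how true either level is lies outside these numbers.

Worked on this pair: a move of 2.0 kcal/mol, beyond the 1.0 kcal/mol that eight of ten keep; and the order that is called at B3LYP-D3(BJ)/def2-SVP cannot be called at B3LYP-D3(BJ)/def2-TZVP.

How often such an estimate holds was counted on some computed cases of the class; for further cases it may hold less often.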